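Four bonds have to be made or broken in `O=[c:2]1[o:1][n:8][c:4](-[c:6]2ccc(-c3cccc(Cl)c3)o2)[o:9]1>>O=[C:2]=[O:1].Clc1cccc(-c2cc[c:6]([N:8]=[C:4]=[O:9])o2)c1`: C6-N8 forms, while C6-C4, N8-O1 and C2-O9 break. What does the left side contain? A five-membered ring runs through C2, O1, N8, C4 and O9, with a carbonyl oxygen on C2, and C4 carries the furan ring through C6. On the right side, C6 is bonded to N8. C4-O9 rises to a double bond in the isocyanate. O1-C2 rises to a double bond in carbon dioxide.

The step drawn here, read from left to right, is a loss of carbon dioxide from a dioxazolone to an isocyanate (the Lossen type).

What has to be known before a barrier for this step can be trusted as a number? The origin of the geometries comes to mind straight away. The saddle point and the minima on both sides were optimised at B3LYP-D3(BJ)/def2-SVP, and every other level here is a single point on those geometries. How far does the barrier differ once the basis set, the dispersion term or the functional is exchanged? How high is it at each level? And what separates the two sides of the reaction? The level is B3LYP-D3(BJ)/def2-SVP in the gas phase, the energies are given in electronic energy and a barrier is counted from the reactant at its lowest located minimum, unless something else is named.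

The differences come before the values, one question at a time. What happens when only the basis set is exchanged? From B3LYP-D3(BJ)/def2-SVP to B3LYP-D3(BJ)/6-31G(d)//B3LYP-D3(BJ)/def2-SVP the barrier, counted from the reactant at its lowest located minimum, falls by 1.3 kcal/mol; both barriers are in electronic energy in the gas phase. And the dispersion term, with the basis set left alone? At B3LYP-D3(BJ)/def2-SVP, in electronic energy, the D3(BJ) dispersion term moves the barrier, counted from the reactant at its lowest located minimum, by 0.2 kcal/mol: the two values count as about the same. With the term removed and the basis set exchanged, from B3LYP-D3(BJ)/def2-SVP to B3LYP/6-31G(d)//B3LYP-D3(BJ)/def2-SVP the barrier, counted from the reactant at its lowest located minimum, falls by 1.1 kcal/mol; both barriers are in electronic energy in the gas phase. Two further levels remain to be asked about, each with a functional and a basis set of its own. From B3LYP-D3(BJ)/def2-SVP to M06-2X/def2-TZVP//B3LYP-D3(BJ)/def2-SVP the barrier, counted from the reactant at its lowest located minimum, rises by 8.5 kcal/mol; both barriers are in electronic energy in the gas phase. For the last of them, from B3LYP-D3(BJ)/def2-SVP to ωB97X-D/6-311+G(d,p)//B3LYP-D3(BJ)/def2-SVP the barrier, counted from the reactant at its lowest located minimum, rises by 1.9 kcal/mol; both barriers are in electronic energy in the gas phase.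

A shift still leaves open where the barrier actually stands, and the values have to be checked one by one. The calculation has a 39.9 kcal/mol barrier in electronic energy above the reactant at its lowest located minimum at B3LYP-D3(BJ)/def2-SVP in the gas phase. The second value is a 38.6 kcal/mol barrier in electronic energy above the reactant at its lowest located minimum at B3LYP-D3(BJ)/6-31G(d)//B3LYP-D3(BJ)/def2-SVP in the gas phase. The third is a 40.1 kcal/mol barrier in electronic energy above the reactant at its lowest located minimum at B3LYP/def2-SVP//B3LYP-D3(BJ)/def2-SVP in the gas phase. The fourth is a 38.8 kcal/mol barrier in electronic energy above the reactant at its lowest located minimum at B3LYP/6-31G(d)//B3LYP-D3(BJ)/def2-SVP in the gas phase. The fifth computed value is a 48.4 kcal/mol barrier in electronic energy above the reactant at its lowest located minimum at M06-2X/def2-TZVP//B3LYP-D3(BJ)/def2-SVP in the gas phase. The list of barriers closes with a 41.8 kcal/mol barrier in electronic energy above the reactant at its lowest located minimum at ωB97X-D/6-311+G(d,p)//B3LYP-D3(BJ)/def2-SVP in the gas phase.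

Now the two sides of the reaction, taken in the same order of levels. The first pair of computed values is a -43.0 kcal/mol reaction energy in electronic energy between the separate, relaxed molecules of the two sides at B3LYP-D3(BJ)/def2-SVP in the gas phase and a -37.5 kcal/mol reaction energy in electronic energy between the separate, relaxed molecules of the two sides at B3LYP-D3(BJ)/6-31G(d)//B3LYP-D3(BJ)/def2-SVP in the gas phase. Next come a -46.3 kcal/mol reaction energy in electronic energy between the separate, relaxed molecules of the two sides at B3LYP/def2-SVP//B3LYP-D3(BJ)/def2-SVP in the gas phase and a -40.8 kcal/mol reaction energy in electronic energy between the separate, relaxed molecules of the two sides at B3LYP/6-31G(d)//B3LYP-D3(BJ)/def2-SVP in the gas phase. The remaining pair is a -41.5 kcal/mol reaction energy in electronic energy between the separate, relaxed molecules of the two sides at M06-2X/def2-TZVP//B3LYP-D3(BJ)/def2-SVP in the gas phase and a -46.2 kcal/mol reaction energy in electronic energy between the separate, relaxed molecules of the two sides at ωB97X-D/6-311+G(d,p)//B3LYP-D3(BJ)/def2-SVP in the gas phase.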